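`CC(C)C(C)(C)O[C-:8]=[NH2+:1].[CH4:5]`

Question: for the insertion of the divalent carbon C8 of `CC(C)C(C)(C)O[C-]=[NH2+]` into a carbon-hydrogen bond of methane, `CC(C)C(C)(C)O[C-:8]=[NH2+:1].[CH4:5]>>CC(C)C(C)(C)O[CH:8]([NH2:1])[CH3:5]`, how high is the barrier, how long are C8-C5 and C5-H5 at the saddle point, and where does the saddle point lie between the two sides?

The forecaster could see the drawn structures, the list of changing bonds, the level and the medium. It could see no energy, no distance and no bond order. The drawing gives this to anyone. C8 carries two neighbours in the reactant, an oxygen that bears a tertiary alkyl group and the nitrogen N1, and it is drawn with a negative formal charge beside a positive one on N1. Methane brings C5 and H5. In the product C8 has four neighbours. C8-H5 forms, C8-C5 forms and C5-H5 breaks. The three reacting atoms C8, C5 and H5 make a ring of three at the transition state.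

The forecaster reasoned that the lone pairs on nitrogen and oxygen feed the empty orbital on C8, and it thought that this makes the carbene a poor electrophile toward a saturated carbon-hydrogen bond. To the forecaster methane offered no help, since its bond to hydrogen was thought to be strong and nonpolar. The forecaster argued that the stabilisation of the carbene would be given up in the product, so that the barrier should be high. The forecaster pictured the lone pair on C8 taking H5 while the methyl carbon would close on C8 afterwards. It therefore expected C5-H5 to be stretched and C8-C5 to be long at the transition state. For the position of the transition state the guess was central.

Now the calculation, geometry before energy. The saddle point shows 1.12 Å for C8-H5 and 2.47 Å for C8-C5 and 1.79 Å for C5-H5 at the transition state. For how the bonding is shared out among the three atoms a convention is needed: the bond orders are of Wiberg's kind, in the IAO basis and the charges are IAO charges, at B3LYP-D3(BJ)/def2-SVP on the data set's geometries. The calculation gives a C8-H5 bond order of 0.78 at the transition state, a C8-C5 bond order of 0.48 and a C5-H5 bond order of 0.15. On how far each has come: C8-H5 has made 84% of its change in bond order, and C8-C5 has made 49% of its change in bond order. For the breaking bond, C5-H5 has made 85% of its change in bond order. The two new bonds at C8 can be set side by side: at the transition state, C8-H5 is further along than C8-C5. Across the ring, on average the three forming and breaking bonds stand at 73% of their change in bond order at the transition state. The bond from C8 to nitrogen takes part as well, and the calculation gives a C8-N1 bond order of 1.27. The charges found are 0.15 e on C8, 0.19 e on H5 and -0.70 e on C5.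

The energies need their convention too: the level is B3LYP-D3/TZVP in the gas phase and the energies are given in electronic energy, unless something else is named; a barrier is counted from the separate reactants, each as the data set optimised it on its own. The energies are the RGD1 data set's own, at B3LYP-D3/TZVP; the set assigned the saddle point to this reaction with a trained classifier and reports no path followed from it at a DFT level; bond orders and charges are ours, at B3LYP-D3(BJ)/def2-SVP on the data set's geometries. The calculation gives a barrier of 43.8 kcal/mol in electronic energy at B3LYP-D3/TZVP in the gas phase (above the separate reactants, each as the data set optimised it on its own). Between the two sides it gives a reaction energy of -29.1 kcal/mol in electronic energy at B3LYP-D3/TZVP in the gas phase (between the molecules of the two sides, each as the data set optimised it on its own). For the way back it gives a reverse barrier of 72.8 kcal/mol in electronic energy at B3LYP-D3/TZVP in the gas phase (above the product as the data set optimised it on its own).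

The verdicts come item by item. On the barrier: the blind forecast of 48.0 kcal/mol for the barrier in electronic energy at B3LYP-D3/TZVP in the gas phase (above the separate reactants, each as the data set optimised it on its own) lies 4.2 kcal/mol over the calculated value. On the new carbon-carbon bond: the blind forecast of 2.35 Å for C8-C5 at the transition state is 0.12 Å shorter than the calculated value and counts as a hit. On the breaking bond of methane: the forecast of 1.35 Å for C5-H5 is 0.44 Å shorter than the calculated value. On the position of the saddle point: the blind forecast that the transition state would be central does not hold: the saddle point is late.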